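Look first at the five-membered ring of `CN(C)C(=O)C[CH2:2][c:5]1[n:1][o:8][c:9](=O)[o:7]1`. C5 carries the side chain through the methylene carbon C2, and C5 is also bonded to N1 and O7. N1 is bonded to O8, and both O8 and O7 sit on the carbonyl carbon C9. Past one further methylene, the chain ends in the dimethylamide group.

What happens to this ring? Here is the step as drawn: `CN(C)C(=O)C[CH2:2][c:5]1[n:1][o:8][c:9](=O)[o:7]1>>CN(C)C(=O)C[CH2:2][N:1]=[C:5]=[O:7].O=[C:9]=[O:8]`.

As drawn, from left to right, this step is a loss of carbon dioxide from a dioxazolone to an isocyanate (the Lossen type).

Now follow the atoms. C2-N1 forms, while C2-C5, N1-O8 and C9-O7 break. C5-O7 rises to a double bond, and O8-C9 rises to a double bond. The carbon C9 leaves with O8 and O7 is kept on C5, so the chain ends as an isocyanate.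

What would you predict from these structures alone? The forecaster reasoned that the ring would have to give up its delocalised stabilisation. It reasoned that a concerted reorganisation with a saturated carbon migrating would be demanding. For the overall step, the forecaster reasoned that the products would gain the strong double bonds of carbon dioxide and the isocyanate, and that the reactant would give up a weak nitrogen-oxygen single bond. It expected the step to be clearly downhill in electronic energy.

So how high is the climb? What follows is electronic energy at ωB97M-V/def2-TZVP on geometries from B3LYP-D3(BJ)/def2-SVP in the gas phase wherever nothing else is named, with each barrier counted from the reactant at its lowest located minimum. For the bare electronic energy, you get a 43.0 kcal/mol barrier in electronic energy above the reactant at its lowest located minimum at ωB97M-V/def2-TZVP//B3LYP-D3(BJ)/def2-SVP in the gas phase. The blind forecast of 40.0 kcal/mol for the barrier in electronic energy above the reactant at its lowest located minimum at ωB97M-V/def2-TZVP//B3LYP-D3(BJ)/def2-SVP in the gas phase came out 3.0 kcal/mol too low.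

Is that the only number you could quote? Bring in zero-point energy and you have a 39.6 kcal/mol barrier in electronic energy with zero-point energy above the reactant at its lowest located minimum at ωB97M-V/def2-TZVP//B3LYP-D3(BJ)/def2-SVP in the gas phase.

The enthalpy of activation is the difference in heat content between the saddle point and the reactant at constant pressure, with vibrations and thermal motion included. Here the calculation has a 40.4 kcal/mol barrier in enthalpy above the reactant at its lowest located minimum at ωB97M-V/def2-TZVP//B3LYP-D3(BJ)/def2-SVP in the gas phase.

Free energy comes next, with a 38.1 kcal/mol barrier in free energy (harmonic, 1 atm) above the reactant at its lowest located minimum at ωB97M-V/def2-TZVP//B3LYP-D3(BJ)/def2-SVP in the gas phase. Switch the standard state and there stands a 38.1 kcal/mol barrier in free energy (harmonic, 1 M) above the reactant at its lowest located minimum at ωB97M-V/def2-TZVP//B3LYP-D3(BJ)/def2-SVP in the gas phase. Treat the low modes differently and you have a 38.5 kcal/mol barrier in free energy (low modes after Grimme, 1 atm) above the reactant at its lowest located minimum at ωB97M-V/def2-TZVP//B3LYP-D3(BJ)/def2-SVP in the gas phase. That treatment with the other standard state gives a 38.5 kcal/mol barrier in free energy (low modes after Grimme, 1 M) above the reactant at its lowest located minimum at ωB97M-V/def2-TZVP//B3LYP-D3(BJ)/def2-SVP in the gas phase.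

And where does the step lead? The path ends with a -39.3 kcal/mol reaction energy in electronic energy between the minima at the two ends of the path at ωB97M-V/def2-TZVP//B3LYP-D3(BJ)/def2-SVP in the gas phase. The geometry method gives a -44.7 kcal/mol reaction energy in electronic energy between the minima at the two ends of the path at B3LYP-D3(BJ)/def2-SVP in the gas phase. The separated products come with a -35.7 kcal/mol reaction energy in electronic energy between the separate, relaxed molecules of the two sides at ωB97M-V/def2-TZVP//B3LYP-D3(BJ)/def2-SVP in the gas phase. The blind forecast of -25.0 kcal/mol for the reaction energy in electronic energy between the separate, relaxed molecules of the two sides at ωB97M-V/def2-TZVP//B3LYP-D3(BJ)/def2-SVP in the gas phase came out 10.7 kcal/mol too high.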